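Which bonds have to be made and broken, atom label by atom label, in `CC(C)(C)[N+:9](=[CH2:5])[O-:6].CS[C:2]#[C:7]C>>CS[C:2]1=[C:7](C)[O:6][N:9](C(C)(C)C)[CH2:5]1`?

The step drawn here, read from left to right, is a 1,3-dipolar cycloaddition of a nitrone to an alkyne.

You have two new bonds to make: C5-C2 and O6-C7. Does any pair of atoms come apart? None does. C5-N9 drops to a single bond, and C2-C7, drawn triple on the left, stands double on the right.

What are the two molecules? On the left stands the nitrone, whose N9 carries the positive formal charge, a tert-butyl group and the methylene carbon C5, with O6 bearing the negative formal charge. Its partner is an alkyne with a methylthio group on C2 and a methyl group on C7.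

Which end of the alkyne meets which end of the nitrone? C5 bonds to the sulfur-bearing C2, and O6 bonds to the methyl-bearing C7. The product is a five-membered ring of O6, N9, C5, C2 and C7, in which N9 and O6 carry no formal charge.

The geometries are those optimised in the gas phase, and a solvent model enters by single-point energies on them; the zero of every barrier is the separated molecules; every barrier here is an electronic energy at B3LYP-D3(BJ)/def2-SVP. From the gas phase to a conductor-like polarizable continuum model of toluene this step's barrier goes from 5.8 kcal/mol to 7.8 kcal/mol, a shift of +2.0 kcal/mol with the change of medium. Across the 474 steps counted in this class, the shift of the barrier has +2.1 kcal/mol as its median and +1.3 kcal/mol to +2.7 kcal/mol as the span of eight in ten; this step belongs to those counted and lies within that span. With a further step of the class in view, the class's rule gives that step's barrier in the conductor-like model of toluene as the one in the gas phase plus 2.1 kcal/mol; the margin that goes with the estimate is 0.8 kcal/mol, the span's greatest distance from the median; the margin is as wide as the shift scatters in the class and says nothing of a model's accuracy. Worked through for this step, 5.8 kcal/mol plus 2.1 kcal/mol equals 7.9 kcal/mol; the barrier computed in the conductor-like model of toluene is 7.8 kcal/mol, so that 0.1 kcal/mol lies between the two, inside the margin; with nothing added the gap would be 2.0 kcal/mol.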